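What stands at the reacting atoms can be read off the reaction as drawn: `COC(=O)C[N+:2](=[CH2:6])[O-:4].C[C:7]([N+](=O)[O-])=[CH2:9]>>COC(=O)C[N:2]1[CH2:6][C@:7](C)([N+](=O)[O-])[CH2:9][O:4]1`. The step drawn here, read from left to right, is a 1,3-dipolar cycloaddition of a nitrone to an alkene.

What does the nitrone `[CH2:6]=[N+:2]([O-:4])CC(=O)OC` carry at its reacting atoms? N2 bears a formal positive charge and O4 a formal negative charge. C6 is a methylene end, joined to N2 by a double bond. The third substituent on N2 is a methylene carbon, and that carbon carries the methyl ester group.

And the alkene `[CH2:9]=[C:7](C)[N+](=O)[O-]`? C7 bears two groups, a methyl group and a nitro group. C9 is a methylene end with no substituent, joined to C7 by the double bond. The nitro group has its own pair of formal charges, and neither of them sits on a reacting atom.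

Which bonds change, and between which atoms? C6-C7 forms and joins the methylene end of the nitrone to the substituted carbon of the alkene. O4-C9 forms and joins the nitrone oxygen to the methylene end of the alkene. C6-N2 drops to a single bond, and C7-C9 drops to a single bond.

How do the reacting atoms stand at the saddle point? N2, C6, C7, C9 and O4 form a ring of five atoms there, and the transition state is endo.

What is new in the product `COC(=O)C[N:2]1[CH2:6][C@:7](C)([N+](=O)[O-])[CH2:9][O:4]1`? It has a ring of five atoms, closed by the two new bonds. N2 and O4 are neutral, and C7 is a stereocentre bearing the methyl and nitro groups.

Both barriers are electronic energies in the gas phase, counted from the complex of the two partners, on geometries from B3LYP-D3(BJ)/def2-SVP. A complex of the two molecules lies 12.0 kcal/mol below them at B3LYP-D3(BJ)/def2-SVP, and the saddle point 1.8 kcal/mol below them: counted from the separated molecules the barrier would be negative, so the barriers here count from the complex. The depth of the complex is no sharp number here: in a double-zeta basis close partners borrow each other's basis functions, and that lowers both the complex and the transition state by a few kcal/mol against the separated molecules.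

10.2 kcal/mol at B3LYP-D3(BJ)/def2-SVP, 12.4 kcal/mol at ωB97M-V/def2-TZVP: this step's barrier moves by +2.2 kcal/mol between the two. The class's own record, 386 steps computed alike: a median move of +2.8 kcal/mol, eight of ten from +1.4 kcal/mol to +4.1 kcal/mol: this step lies inside that span. In eight of ten or more of these steps the class's median, added to the barrier at B3LYP-D3(BJ)/def2-SVP, gave the barrier at ωB97M-V/def2-TZVP to within 1.4 kcal/mol: on a next step of the class computed alike allow for that much. For this step too the sum came within the allowance: 13.0 kcal/mol, 0.6 kcal/mol from its barrier at ωB97M-V/def2-TZVP; without the median added the miss is 2.2 kcal/mol; this step is one of the 386 steps counted.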